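`[CH2:9]=[CH:5][CH:8]=[CH2:4].CC(=O)[C:7](C)=[CH2:1]`

What sits on the reacting atoms, as drawn? In all four members the diene is `[CH2:9]=[CH:5][CH:8]=[CH2:4]`, with bare methylene ends at C4 and C9. Its partner is an alkene with a bare methylene end at C1 and, at C7, a methyl group beside a second group. The acetyl member stands for all of them here: `[CH2:9]=[CH:5][CH:8]=[CH2:4].CC(=O)[C:7](C)=[CH2:1]>>CC(=O)[C@:7]1(C)[CH2:4][CH:8]=[CH:5][CH2:9][CH2:1]1`. Two bonds form, C9-C1 and C4-C7. C5-C8 rises to a double bond, while C9-C5, C8-C4 and C1-C7 each drop to a single bond. In every member the reacting atoms form a ring of six atoms at the transition state.

What differs, and where does it sit? The group that varies is bonded directly to C7, a reacting atom. The alkene `[CH2:1]=[C:7](C)C(C)=O` carries the acetyl group, `[CH2:1]=[C:7](C)C=O` the formyl group, `[CH2:1]=[C:7](C)[N+](=O)[O-]` the nitro group and `[CH2:1]=[C:7](C)S(C)(=O)=O` the methylsulfonyl group. By the atom bonded to C7 they fall into three kinds: a carbonyl carbon in the acetyl and formyl members, a nitrogen in the nitro member, a sulfur in the methylsulfonyl member.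

What should one expect from these structures alone? The forecaster reasoned that the set would test how well each group pulls electron density out of the C7-C1 double bond. The forecaster judged that the nitro group would be the strongest acceptor and compact, and it expected the lowest barrier there. The formyl group should come next, with only a hydrogen on its carbonyl carbon. The acetyl group should sit above that, and the forecaster thought its extra methyl group would weaken the acceptor. The forecaster argued that the methylsulfonyl group would withdraw mainly by induction, and it expected the highest barrier for that member.

Before any barrier can be trusted, the terms have to be fixed: unless something else is named, an energy here is an electronic energy at ωB97M-V/def2-TZVP on geometries from B3LYP-D3(BJ)/def2-SVP in the gas phase, and a barrier is counted from the separated molecules. As to the sequence of the four barriers in the calculation, the blind forecast that the barriers would rise in the order the nitro member, the formyl member, the acetyl member and the methylsulfonyl member does not hold: in rising order of the barrier in electronic energy above the separated molecules at ωB97M-V/def2-TZVP//B3LYP-D3(BJ)/def2-SVP in the gas phase: the methylsulfonyl member, 17.6 kcal/mol, and the nitro member, 17.8 kcal/mol, about the same; the acetyl member, 19.5 kcal/mol, and the formyl member, 20.2 kcal/mol, about the same. How much separates them at all? Over the four members the calculation finds a range of 2.6 kcal/mol between the lowest and the highest value of the barrier in electronic energy above the separated molecules at ωB97M-V/def2-TZVP//B3LYP-D3(BJ)/def2-SVP in the gas phase in the series.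

What else has to be known? Now the reaction energies. Comparing the two sides of each reaction, in rising order of the reaction energy in electronic energy between the separate, relaxed molecules of the two sides at ωB97M-V/def2-TZVP//B3LYP-D3(BJ)/def2-SVP in the gas phase: the nitro member, -49.7 kcal/mol, and the methylsulfonyl member, -48.9 kcal/mol, about the same; the acetyl member, -44.3 kcal/mol; the formyl member, -43.1 kcal/mol. Does the reaction energy go along with the barrier here?

Among the four members, in every pair that differs in both, the lower barrier in electronic energy above the separated molecules at ωB97M-V/def2-TZVP//B3LYP-D3(BJ)/def2-SVP in the gas phase goes with the lower reaction energy between the separate, relaxed molecules of the two sides.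

The next thing to know is the distance across each forming bond at the transition state. At the substituted carbon C7, in rising order of the length of C4-C7 at the transition state: the methylsulfonyl member, 2.41 Å; the nitro member, 2.49 Å; the acetyl member, 2.55 Å; the formyl member, 2.62 Å. Does the C4-C7 distance go along with the barrier?

Among the four members, in every pair that differs in both, the lower barrier in electronic energy above the separated molecules at ωB97M-V/def2-TZVP//B3LYP-D3(BJ)/def2-SVP in the gas phase goes with the shorter C4-C7 distance at the transition state.

The other forming bond, at the bare methylene end, is the next to ask about. The saddle points have C9-C1 at 2.05 Å at the transition state of the formyl member and C9-C1 at 2.07 Å at the transition state of the acetyl member. The two other members have C9-C1 at 2.10 Å at the transition state of the nitro member and C9-C1 at 2.17 Å at the transition state of the methylsulfonyl member. Does the C9-C1 distance go along with the barrier?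

Among the four members, in every pair that differs in both, the lower barrier in electronic energy above the separated molecules at ωB97M-V/def2-TZVP//B3LYP-D3(BJ)/def2-SVP in the gas phase goes with the longer C9-C1 distance at the transition state; in one further pair the barrier differs though that distance does not.

Distances are one measure, and bond orders are another. Bond orders are Wiberg bond orders in the IAO basis, at B3LYP-D3(BJ)/def2-SVP. How far have the two new bonds come in a single member? In one case, C9-C1 has covered 47% of the way to its product bond order at the transition state of the formyl member, while C4-C7 has covered 22% of the way to its product bond order. For the acetyl member the same question has a plain answer: C9-C1 is further along than C4-C7 at the transition state of the acetyl member. The nitro member remains to be checked, and there C9-C1 is further along than C4-C7 at the transition state of the nitro member.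

How evenly do the two forming bonds change across the series? The optimised structures give a synchronicity of 0.64 at the transition state of the formyl member and a synchronicity of 0.69 at the transition state of the acetyl member. The remaining two have a synchronicity of 0.72 at the transition state of the nitro member and a synchronicity of 0.86 at the transition state of the methylsulfonyl member. One question is left, the place of the saddle point on the path, and here the transition state is early in all four members.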